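The 4-cyanophenyl member: `N#Cc1cc[c:7]([C:5](=O)[N:1]=[N+:8]=[N-:2])cc1>>N#Cc1cc[c:7]([N:1]=[C:5]=O)cc1.[N:8]#[N:2]`

The 4-(dimethylamino)phenyl member: `CN(C)c1cc[c:7]([C:5](=O)[N:1]=[N+:8]=[N-:2])cc1>>CN(C)c1cc[c:7]([N:1]=[C:5]=O)cc1.[N:8]#[N:2]`

The pair shown is made of two reactions of a single class: from left to right as drawn, a Curtius rearrangement each time.

Each reaction has one molecule on the left-hand side and two on the right-hand side, and the reacting atoms carry the same labels in both. On the left-hand side stands an acyl azide: the ring carbon C7 carries the carbonyl carbon C5, and C5 carries the azide chain N1, N8, N2. On the right-hand side stand an aryl isocyanate, with N1 on C7 and C5 on N1, and a molecule of nitrogen made of N8 and N2. The new bond is C7-N1. C7-C5 is lost, and N1-N8 breaks. C5-N1, a single bond on the left-hand side, rises to a double bond; N8-N2, a double bond on the left-hand side, rises to a triple bond. The 4-cyanophenyl member has a cyano group where the 4-(dimethylamino)phenyl member has a dimethylamino group. The aryl ring stands on C5 through C7 on the left-hand side, and on N1 through C7 on the right-hand side. On each side the changed group stands on the ring carbon opposite C7, further off from the atoms whose bonds change, with two ring atoms between that carbon and C7 along either edge of the ring.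

A difference of 1.0 kcal/mol or less is too close to call; above that, the lower reaction energy is the more negative or less positive one; what is compared throughout is the electronic reaction energy at B3LYP-D3(BJ)/def2-SVP; the structures of reactants and products were optimised once, in the gas phase, and both media use them; both reaction energies are defined alike: the difference between the separate, relaxed molecules of the two sides, with the left-hand side subtracted. Taken in the gas phase, the reaction energy is -45.1 kcal/mol in the 4-cyanophenyl member's case and -40.6 kcal/mol in the 4-(dimethylamino)phenyl member's; the two differ by 4.5 kcal/mol, with the 4-cyanophenyl member the lower. In a conductor-like polarizable continuum model of toluene the reaction energy of the 4-cyanophenyl member is -45.0 kcal/mol and that of the 4-(dimethylamino)phenyl member -39.7 kcal/mol: a difference of 5.3 kcal/mol, and the 4-cyanophenyl member lies lower. The 4-(dimethylamino)phenyl member's reaction energy less the 4-cyanophenyl member's equals the energy of an exchange on paper, in which the 4-(dimethylamino)phenyl member's reaction runs forwards and the 4-cyanophenyl member's backwards. The 4-cyanophenyl member's reaction energy shifts by +0.1 kcal/mol between the gas phase and the conductor-like model of toluene; the 4-(dimethylamino)phenyl member's shifts by +0.9 kcal/mol; that takes the difference from +4.5 kcal/mol to +5.3 kcal/mol: a change of 0.8 kcal/mol. The count for this class covers 297 pairs built from 203 reactions: a reaction energy shifts by 0.3 kcal/mol in the median, a difference by 0.2 kcal/mol (sizes only); eight in ten differences change by 0.5 kcal/mol at most; 148 pairs can be ranked in the gas phase, and in the conductor-like model of toluene the ranking is unchanged in 139, reversed in none and lost, as too close, in 9; that count includes this pair. If the pair is a new one of this class, carry the difference in the gas phase over unchanged; eight times out of ten the difference in the conductor-like model of toluene lies within 0.5 kcal/mol of that; in 139 of the 148 ranked pairs the lower member stays the same; one reaction energy alone shifts by 0.3 kcal/mol in the median, more than the 0.2 kcal/mol of a difference but short of double; the 0.5 kcal/mol reflects how the differences scatter, not how accurate the continuum model is. The rule, applied to this pair, misses by 0.8 kcal/mol, outside the 0.5 kcal/mol allowed; in the gas phase as in the conductor-like model of toluene, the lower reaction energy belongs to the 4-cyanophenyl member.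

How often such an estimate holds was counted on some computed cases of the class; for further cases it may hold less often.

B3LYP-D3(BJ)/def2-SVP puts the gas-phase reaction energies too high: on the same geometries ωB97M-V/def2-TZVP gives -54.0 kcal/mol for the 4-cyanophenyl member and -49.7 kcal/mol for the 4-(dimethylamino)phenyl member.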